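The groups at the reacting atoms can be read straight off the labelled drawing: `C[C:4](=[CH:9][CH-:1][N+:7](c1cccc(Cl)c1)=[CH2:6])[CH3:5]>>C[C:4](/[CH:9]=[CH:1]\[N:7](c1cccc(Cl)c1)[CH3:6])=[CH2:5]`. The step drawn here, read from left to right, is a [1,6] shift of hydrogen from a methyl group, cis to the dipole on the far carbon of the vinyl group, to the methylene end of a vinyl azomethine ylide, giving an N-methyl-1-aminodiene. The molecule on the left is uncharged overall, with a formal positive charge on N7 and a formal negative charge on C1. N7 carries a meta-chlorophenyl ring, and C6, the carbon that receives the hydrogen, is a methylene carbon joined to N7 by a double bond. H5 starts out on C5, which is one of two methyl groups on C4, and C4 is joined to C9 by a double bond. The molecule on the right is an uncharged diene with a tertiary amine nitrogen at one end, and C6 is now the methyl group on that nitrogen. One bond is new on the product side, H5-C6, and one is gone, H5-C5. C5-C4 rises to a double bond, which gives the diene a methylene end. C9-C1 rises to a double bond as well. C4-C9 drops to a single bond, and N7-C6 drops to a single bond. Across C9-C1 the product is drawn with C4 and N7 cis. The formal charges on N7 and C1 are gone on the product side. The class is one in which one molecule becomes another; a reaction energy here is the product side's energy less the reactant side's, taken between the reactant and the product, each at its lowest located minimum; energies, geometries and harmonic frequencies alike come from B3LYP-D3(BJ)/def2-SVP, gas phase. The electronic reaction energy of this step, -25.5 kcal/mol, becomes -23.7 kcal/mol with zero-point energy: the correction amounts to +1.8 kcal/mol. Zero-point energy is what vibrations hold even at absolute zero, and the correction is its change from the reactant side to the product side; as many molecules leave as entered, and what changes is how stiff the vibrations are. Over 17,607 computed steps of every class in which one molecule becomes another (up to 26 non-hydrogen atoms), the correction has a median of 0.0 kcal/mol, and four in five lie between -0.9 kcal/mol and +1.9 kcal/mol; so the rule by the count of molecules reads, for a step of no known class: its electronic reaction energy unchanged, with 1.9 kcal/mol as the margin. The 127 steps counted for this class have their median correction at +1.0 kcal/mol, and four in five of the corrections lie between +0.6 kcal/mol and +1.6 kcal/mol; this step lies over that range. For a further step of the class: add 1.0 kcal/mol to its electronic reaction energy to obtain the one with zero-point energy; margin 0.6 kcal/mol (how far that range reaches from its median: at least four in five of the counted steps stay within that margin); neither margin says how accurate a reaction energy is at this level: each measures the spread of the correction; this class's margin exceeds half of its median correction (0.6 kcal/mol against 1.0 kcal/mol): four in five counted steps are corrected the same way, by anything from +0.6 kcal/mol to +1.6 kcal/mol, so the class's rule gives the sign rather than the amount. Here the rule by the count of molecules leaves -25.5 kcal/mol as it stands, and the calculation gives -23.7 kcal/mol: a gap of 1.8 kcal/mol, inside that rule's margin of 1.9 kcal/mol. The class's rule on this step: -25.5 kcal/mol plus 1.0 kcal/mol gives -24.5 kcal/mol, which lies 0.8 kcal/mol from the computed -23.7 kcal/mol, outside the class's margin of 0.6 kcal/mol; here the class's rule comes nearer.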